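The diazo compound `CC(=O)[CH:6]=[N+:7]=[N-:1]` carries an acetyl group and a hydrogen on its carbon end C6, with N7 in the middle of the chain and N1 at its other end. The alkyne `CC[C:8]#[C:2]C` has a methyl group on C2 and an ethyl group on C8, the two carbons of its triple bond. The substituents on these two carbons differ by one carbon atom. The two ends of the diazo chain can meet the two carbons of the triple bond in two ways. Path 1 is drawn as `CC(=O)[CH:6]=[N+:7]=[N-:1].CC[C:8]#[C:2]C>>CC[C:8]1=[C:2](C)[C@H:6](C(C)=O)[N:7]=[N:1]1`: C6-C2 and N1-C8 form, with the methyl-bearing carbon beside C6 and the ethyl-bearing carbon beside N1. Path 2 is drawn as `CC(=O)[CH:6]=[N+:7]=[N-:1].CC[C:8]#[C:2]C>>CC[C:8]1=[C:2](C)[N:1]=[N:7][C@H:6]1C(C)=O`: C6-C8 and N1-C2 form, with the ethyl-bearing carbon beside C6 and the methyl-bearing carbon beside N1. In each path two bonds form and a ring of five atoms closes, made up of C6, N7, N1 and the two alkyne carbons. As drawn, C6-N7 drops to a single bond and C2-C8 goes from a triple to a double bond in both paths, while N7-N1 is drawn double on both sides. C6 keeps its acetyl group and its hydrogen in both products, and it is now a ring carbon with four single bonds.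

From these structures one would expect the acetyl group to withdraw electron density from C6. The forecaster reasoned that the diazo compound would then react through its low-lying empty orbital, and it reasoned that this orbital would have its larger coefficient on C6. The alkyne was thought to supply its filled orbital. The forecaster thought that the ethyl group would donate marginally more than the methyl group, and that this would push the larger filled-orbital coefficient toward C2. The forecaster expected that matching the two large coefficients would favour the C6-C2 bond of path 1. The forecaster argued that N1 would be the slender end of the diazo compound and C6 the end with the acetyl group. It reasoned that the ethyl group should therefore sit beside N1 and the methyl group beside C6. The forecaster expected that path 1 would have the lower barrier.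

What follows is electronic energy at ωB97M-V/def2-TZVP on geometries from B3LYP-D3(BJ)/def2-SVP in the gas phase, with each barrier counted from the separated molecules, wherever nothing else is named. The blind forecast that path 1 would have the lower barrier does not hold: the barrier in electronic energy above the separated molecules at ωB97M-V/def2-TZVP//B3LYP-D3(BJ)/def2-SVP in the gas phase on path 2, 20.2 kcal/mol, and that on path 1, 20.2 kcal/mol, are about the same.

The two transition states come next. At both saddle points the reacting atoms form a ring of five atoms, and the acetyl group is s-trans. The optimised structure of path 1 has lengths of 2.29 Å for C6-C2 and 2.20 Å for N1-C8 at the transition state of path 1. Path 2 shows lengths of 2.27 Å for C6-C8 and 2.22 Å for N1-C2 at the transition state of path 2. For the progress of each new bond, bond orders are Wiberg bond orders in the IAO basis, at B3LYP-D3(BJ)/def2-SVP. C6-C2 has covered 29% of the way to its product bond order at the transition state of path 1, and N1-C8 has covered 28% of the way to its product bond order. At the transition state of path 1, C6-C2 and N1-C8 are about equally far along. Turning to path 2, C6-C8 has covered 29% of the way to its product bond order at the transition state of path 2, and N1-C2 has covered 27% of the way to its product bond order. At the transition state of path 2, C6-C8 and N1-C2 are about equally far along. For the position on the reaction path, the transition state is early in both paths.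

Placed side by side, the barrier in electronic energy above the separated molecules at ωB97M-V/def2-TZVP//B3LYP-D3(BJ)/def2-SVP in the gas phase of path 1 and that of path 2 lie 0.0 kcal/mol apart, which counts as about the same. Between the two ring closures, path 2 and path 1 lie too close to name a winner. The products come next: the reaction energy in electronic energy between the separate, relaxed molecules of the two sides at ωB97M-V/def2-TZVP//B3LYP-D3(BJ)/def2-SVP in the gas phase on path 2, -49.5 kcal/mol, and that on path 1, -48.9 kcal/mol, are about the same. The geometry level gives a further pair of barriers: the barrier in electronic energy above the separated molecules at B3LYP-D3(BJ)/def2-SVP in the gas phase on path 2, 16.0 kcal/mol, and that on path 1, 16.1 kcal/mol, are about the same.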